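On seeing `C=C(F)/C=C\C` and `C=C/C=C(\C)F` side by side, the forecaster thought of a hydrogen passing from one end of a diene to the other. The labelled reaction is `F[C:9](=[CH2:8])/[CH:3]=[CH:5]\[CH3:6]>>F/[C:9]([CH3:8])=[CH:3]/[CH:5]=[CH2:6]`. The methyl carbon C6 carries H6, and the methylene carbon C8 stands at the other end of the chain. Between them lie C5, C3 and C9, and the fluorine is bonded to C9.

What must change can be read off the drawing. H6-C6 breaks and H6-C8 forms. C6-C5 rises to a double bond and C5-C3 drops to a single bond. C3-C9 rises to a double bond and C9-C8 drops to a single bond. The fluorine stays on C9 throughout.

How would the saddle point look? The forecaster pictured H6 bridging the two end carbons while the double bonds move along the chain. It reasoned that the fluorine stands on a backbone carbon and on neither terminus, so its effect on the transfer should be limited. The forecaster argued that the product should be somewhat more stable, since the fluorine would there sit on a more substituted alkene. It thought that a hydrogen transfer of this kind would nonetheless be close to symmetric in itself. The guessed transition state was therefore central.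

How long would the two partial bonds to H6 be? The forecaster expected them to be close to one another in length. It reasoned that the pull toward the product would leave the breaking bond a bit shorter than the forming one.

How high would the barrier be? The forecaster reasoned that H6 has to span two carbons joined by a bent diene, and it expected this to cost a good deal of energy. It thought that the pull toward the product should take the barrier slightly below that of the chain without fluorine.

Now the geometry from the calculation, beginning with the bond that is given up. The path starts with H6-C6 at 1.10 Å at the reactant end of the path. At the saddle point the optimised structure has H6-C6 at 1.44 Å at the transition state. For this bond, the forecast of 1.40 Å for H6-C6 is 0.04 Å shorter than the calculated value and counts as a hit.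

Next comes the new bond to the methylene carbon. The same structure shows H6-C8 at 1.45 Å, and the path closes with H6-C8 at 1.10 Å at the product end of the path. The blind forecast of 1.45 Å for H6-C8 at the transition state is exactly the calculated value and counts as a hit.

How far have the bonds come at that point? A convention is needed for this: bond orders are Wiberg bond orders in the IAO basis and charges are IAO charges, at B3LYP-D3(BJ)/def2-SVP. The two bonds to the hydrogen appear as H6-C6 with a bond order of 0.46 at the transition state and H6-C8 with a bond order of 0.46. In terms of progress, H6-C6 stands at 52% of its change in bond order, and H6-C8 stands at 48% of its change in bond order.

What does the carbon chain do meanwhile? Along the chain the computed values are C6-C5 with a bond order of 1.38, C5-C3 with a bond order of 1.47 and C3-C9 with a bond order of 1.40. The remaining link is C9-C8 with a bond order of 1.36. The analysis of the changing bonds yields a synchronicity of 0.96 at the transition state, and along the path the bonds change in one stage.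

Does the hydrogen carry charge as it moves? The calculation finds 0.14 e on H6 at the reactant end of the path and 0.15 e on H6 at the transition state.

Where on the path does the saddle point then stand? By the averaged measure, the two forming and breaking bonds have made 50% of their change in bond order on average. As to its position, the blind forecast that the transition state would be central holds: this is a central transition state.

The energy is the remaining question, and it needs its convention too: the level is M06-2X/def2-TZVP//B3LYP-D3(BJ)/def2-SVP in the gas phase and the energies are given in electronic energy, unless something else is named; a barrier is counted from the minimum at the reactant end of the path. The two ends of the path are separated by a -0.8 kcal/mol reaction energy in electronic energy between the minima at the two ends of the path at M06-2X/def2-TZVP//B3LYP-D3(BJ)/def2-SVP in the gas phase. The climb to the saddle point comes out as a barrier of 37.4 kcal/mol in electronic energy above the minimum at the reactant end of the path at M06-2X/def2-TZVP//B3LYP-D3(BJ)/def2-SVP in the gas phase. On that height, the blind forecast of 35.0 kcal/mol for the barrier in electronic energy above the minimum at the reactant end of the path at M06-2X/def2-TZVP//B3LYP-D3(BJ)/def2-SVP in the gas phase lies 2.4 kcal/mol under the calculated value.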